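Start with the drawings. The azide `CC[N:7]=[N+:2]=[N-:5]` has an ethyl group on N7, and the azide `C[Si](C)(C)N=[N+]=[N-]` has a trimethylsilyl group at that position. Both meet the same alkene, `[CH2:9]=[C:8](C#N)C#N`, which has two cyano groups on C8 and a plain methylene end at C9. The ethyl case is drawn as `CC[N:7]=[N+:2]=[N-:5].N#C[C:8](C#N)=[CH2:9]>>CC[N:7]1[N:2]=[N:5][C:8](C#N)(C#N)[CH2:9]1`. N7-C9 and N5-C8 are the two new bonds, and they close a five-membered ring in `CC[N:7]1[CH2:9][C:8](C#N)(C#N)[N:5]=[N:2]1`. The group that changes sits directly on N7, an atom that gains a bond. Nothing else differs between the two starting pairs.

The forecaster reasoned that the nitrogen-silicon bond would be polarized toward N7 and would place more electron density there. It argued that the silyl azide should then be the better nucleophile toward this alkene. The forecaster expected the trimethylsilyl member to have the lower barrier. It thought that the effect would pass through one atom and be partly cancelled, and it guessed a size for the gap on those terms.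

For the energies, the level is ωB97M-V/def2-TZVP//B3LYP-D3(BJ)/def2-SVP in the gas phase, the energies are given in electronic energy and a barrier is counted from the separated molecules, unless something else is named. The blind forecast that the trimethylsilyl member would have the lower barrier does not hold: the barrier in electronic energy above the separated molecules at ωB97M-V/def2-TZVP//B3LYP-D3(BJ)/def2-SVP in the gas phase for the ethyl member, 12.1 kcal/mol, is lower than that for the trimethylsilyl member, 15.1 kcal/mol. Between the two members, the barrier in electronic energy above the separated molecules at ωB97M-V/def2-TZVP//B3LYP-D3(BJ)/def2-SVP in the gas phase of the trimethylsilyl member lies 3.0 kcal/mol above that of the ethyl member. As for the size of that gap, the blind forecast of 1.5 kcal/mol for the gap by which the trimethylsilyl member would lie below the other, both barriers taken in electronic energy above the separated molecules at ωB97M-V/def2-TZVP//B3LYP-D3(BJ)/def2-SVP in the gas phase, came out 4.5 kcal/mol too large.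

Now open up the two transition states. Charges are IAO charges and bond orders are Wiberg bond orders in the IAO basis, at B3LYP-D3(BJ)/def2-SVP. The bond to ask about is N7-C9, which grows from the atom carrying the group. At the transition state of the ethyl member, N7-C9 is further along than N5-C8, and N7-C9 is further along than N5-C8 at the transition state of the trimethylsilyl member. On where each saddle point sits along the path, the transition state is early in both members. The two members are about the same in the share of its change in bond order that N7-C9 has made, the share of its change in bond order that N5-C8 has made, the charge on C9 and the charge on C8, all at the transition state.

Back on the atom carrying the group, the charge on N7 at the transition state of the trimethylsilyl member, -0.38 e, is more negative than that at the transition state of the ethyl member, -0.15 e. The terminal nitrogen of the azide shows N5 with a charge of -0.09 e at the transition state of the ethyl member, beside N5 with a charge of -0.11 e at the transition state of the trimethylsilyl member.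

At the end of the step, with the ring closed, the reaction energy in electronic energy between the separate, relaxed molecules of the two sides at ωB97M-V/def2-TZVP//B3LYP-D3(BJ)/def2-SVP in the gas phase for the ethyl member, -22.7 kcal/mol, is lower than that for the trimethylsilyl member, -16.3 kcal/mol. One more pair of barriers remains to compare: the barrier in electronic energy above the separated molecules at B3LYP-D3(BJ)/def2-SVP in the gas phase for the trimethylsilyl member, 10.3 kcal/mol, is higher than that for the ethyl member, 7.4 kcal/mol.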